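What could the forecaster see, and what not? It saw the drawn structures, the list of changing bonds, and the level and medium; no energy and no length of the calculation lay before it. The reactant is `C[CH2:2][CH2:6][CH:1](N)[CH:3]=O`, and the products are `N[CH:1]=[CH2:6]` and `C[CH2:2][CH:3]=O`. Reading the drawings side by side, C2-C3 forms, C1-C3 breaks and C6-C2 breaks, and C1-C6 rises to a double bond. The four atoms C3, C1, C6 and C2 make up a ring of four at the saddle point.

What did the forecaster make of this? The forecaster pictured a four-centre transfer of the formyl group and expected poor orbital overlap in the small ring. It reasoned that the amino group, the carbonyl oxygen and the methyl group should each help only slightly, so that the barrier should remain very high. The forecaster argued that two single bonds are exchanged for one single bond and one pi bond, so the energy change should be near zero or slightly positive. The forecaster concluded that the transition state should therefore be central. It expected both C2-C3 and C6-C2 to stand between a full bond and complete separation there.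

What has to be known first is the geometry. The calculation gives a saddle point with C2-C3 at 2.04 Å and C1-C3 at 1.75 Å and C6-C2 at 2.33 Å at the transition state. Lengths alone say nothing of shares of change, and for that a definition is needed: by bond order is meant the Wiberg bond order in the IAO basis, by charge the IAO charge, at B3LYP-D3(BJ)/def2-SVP on the data set's geometries. On how much each bond has changed: C2-C3 has made 45% of its change in bond order at the transition state, C1-C3 has made 40% of its change in bond order, and C6-C2 has made 73% of its change in bond order. For the two breaking bonds, C6-C2 is further along than C1-C3 at the transition state. What of the fourth bond of the ring? The calculation gives C1-C6 with a bond order of 1.20 at the transition state. As an overall figure, on average the three forming and breaking bonds stand at 53% of their change in bond order.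

How high does the saddle point stand? A convention comes before any answer: barriers are counted from the reactant as the data set optimised it on its own; unless something else is named they are given in electronic energy, in the gas phase, at B3LYP-D3/TZVP. Bond orders and charges are ours, at B3LYP-D3(BJ)/def2-SVP on the geometries of the RGD1 data set; the energies are that set's own, at B3LYP-D3/TZVP; the set assigned the saddle point to this reaction with a trained classifier, and it reports no path followed from it at a DFT level. With that fixed, the calculation gives a barrier of 90.2 kcal/mol in electronic energy at B3LYP-D3/TZVP in the gas phase (above the reactant as the data set optimised it on its own). What separates the two sides? The calculation gives a reaction energy in electronic energy at B3LYP-D3/TZVP in the gas phase (between the molecules of the two sides, each as the data set optimised it on its own) that comes to 16.5 kcal/mol. At this level and with the products apart, the calculation puts the reaction further uphill than the forecaster's guess of near zero or slightly positive. For the back reaction it gives a reverse barrier of 73.7 kcal/mol in electronic energy at B3LYP-D3/TZVP in the gas phase (above the separate products, each as the data set optimised it on its own).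

Now the verdicts, item by item. On the height: the blind forecast of 78.0 kcal/mol for the barrier in electronic energy at B3LYP-D3/TZVP in the gas phase (above the reactant as the data set optimised it on its own) came out 12.2 kcal/mol too low. On the forming bond: the blind forecast of 2.15 Å for C2-C3 at the transition state came out 0.11 Å too long, which counts as a hit. On the breaking bond to C2: the forecast of 2.20 Å for C6-C2 came out 0.13 Å too short, which counts as a hit. On the character of the saddle point: the blind forecast that the transition state would be central holds: this is a central transition state.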